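I start with the ring as drawn in `C[C@@H]1O[C@H:8]([CH3:5])[O:4][CH2:7]1`. It is a five-membered ring with two oxygens. C8 lies between the two ring oxygens and carries the methyl carbon C5. O4 links C8 to C7. C7 is a ring methylene carbon, and H7 is one of its hydrogens. Across O4, then, the methyl group and H7 are neighbours of a sort.

Now the products, `C[C@@H]1O[CH:8]=[O+:4][CH-:7]1` and `[CH4:5]`. Methane leaves. For that, C8-C5 breaks and C7-H7 breaks. The new bond C5-H7 forms. O4-C8 rises to a double bond in the drawing. O4 takes a formal positive charge, and C7 is left with a formal negative charge. The ring itself stays closed. I commit to that bookkeeping and move on.

The whole step in one line: `C[C@@H]1O[C@H:8]([CH3:5])[O:4][CH2:7]1>>C[C@@H]1O[CH:8]=[O+:4][CH-:7]1.[CH4:5]`.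

Next I need energies, and a convention for them. Here the level is B3LYP-D3(BJ)/def2-SVP in the gas phase and the energies are given in electronic energy, unless something else is named; a barrier is counted from the minimum at the reactant end of the path. The saddle point and the minima on both sides were optimised there. Every other level is a single point on those structures.

What is open? How high is the barrier for pushing methane out of this ring? What does the dispersion term do to it? What does the other level do to it?

I take the shifts before the barriers. Dispersion comes up: at B3LYP-D3(BJ)/def2-SVP, in electronic energy, the D3(BJ) dispersion term moves the barrier, counted from the minimum at the reactant end of the path, by 1.0 kcal/mol, which counts as about the same. Then the other level: in electronic energy in the gas phase, the change from B3LYP-D3(BJ)/def2-SVP to M06-2X/def2-TZVP//B3LYP-D3(BJ)/def2-SVP raises the barrier, counted from the minimum at the reactant end of the path, by 6.5 kcal/mol.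

Now the barriers themselves, level by level: the barrier in electronic energy above the minimum at the reactant end of the path in the gas phase, always with the saddle point and the minima on both sides as optimised at B3LYP-D3(BJ)/def2-SVP, comes to 93.3 kcal/mol at B3LYP-D3(BJ)/def2-SVP, 94.3 kcal/mol at B3LYP/def2-SVP and 99.8 kcal/mol at M06-2X/def2-TZVP.

The reaction energies get their own paragraph. At the geometry's own level the calculation finds a reaction energy of 69.2 kcal/mol in electronic energy between the minima at the two ends of the path at B3LYP-D3(BJ)/def2-SVP in the gas phase. With the dispersion term left out I read a reaction energy of 68.6 kcal/mol in electronic energy between the minima at the two ends of the path at B3LYP/def2-SVP//B3LYP-D3(BJ)/def2-SVP in the gas phase. The remaining single points yield a reaction energy of 75.4 kcal/mol in electronic energy between the minima at the two ends of the path at M06-2X/def2-TZVP//B3LYP-D3(BJ)/def2-SVP in the gas phase.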